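`Brc1ccc([C:5]2=[CH:2][CH2:11][CH:7]=[CH:8][CH2:9]2)cc1`

A bromophenyl group sits on C5, and C5 is bonded to C9, one of the two ring carbons that give up a hydrogen: `Brc1ccc([C:5]2=[CH:2][CH2:11][CH:7]=[CH:8][CH2:9]2)cc1>>Brc1ccc(-[c:5]2[cH:2][cH:11][cH:7][cH:8][cH:9]2)cc1.[H][H]`. The step drawn here, read from left to right, is a loss of dihydrogen from a cyclohexa-1,4-diene to an arene. The other such carbon is C11, across the ring from C9. Both are methylene carbons, each joined to two alkene carbons: C9 to C5 and C8, C11 to C2 and C7. Double bonds stand at C2-C5 and C8-C7. C2, C7 and C8 each bear one hydrogen, and C5 bears none. Bromine stands on the other ring, para to the bond to C5. H11-C11 breaks, C9-H9 breaks, and H11-H9 forms, which gives dihydrogen as the other product. The six-membered carbon ring becomes the new arene ring of a bromobiphenyl. C2-C5 and C8-C7 drop to arene ring bonds, while C11-C2, C11-C7, C5-C9 and C9-C8 gain double-bond character. One level serves throughout, B3LYP-D3(BJ)/def2-SVP, and the energies are electronic; as its zero a barrier has the reactant at its lowest located minimum; every structure stays as optimised in the gas phase; a solvent model changes the energy alone. For this step a barrier of 45.7 kcal/mol in a conductor-like polarizable continuum model of acetonitrile stands beside one of 46.0 kcal/mol in the SMD (solvation model based on density) continuum model of acetonitrile; the shift with the change of model is +0.3 kcal/mol. Across the 117 steps counted in this class, the median of the shifts is +0.3 kcal/mol, and +0.2 kcal/mol to +0.3 kcal/mol is the span of eight in ten; this step is one of the counted; it lies at the upper edge of that span. If a further step of this class is in question, the barrier in the SMD model of acetonitrile is estimated as the one in the conductor-like model of acetonitrile plus 0.3 kcal/mol; the margin that goes with the estimate is 0.1 kcal/mol, the farthest that the span runs from its median; no error of a continuum model is in that margin, only the spread of the shift. Put to this step, the rule gives 45.7 kcal/mol plus 0.3 kcal/mol, or 46.0 kcal/mol: to the tenth the barrier computed in the SMD model of acetonitrile; had nothing been added, 0.3 kcal/mol would lie between the two.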